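`Cl[C:4]#[N+:7][O-:3].O=C1CC[CH:5]=[C:9]1Br`

Start with what sits on the two alkene carbons. In every member one partner is a cyclopentenone, a ring of five atoms with a ketone in it, and its double bond runs between C5 and C9. C5 carries a hydrogen and is joined to a ring methylene. C9 is bonded directly to the ketone carbon and carries the group that changes. The other partner is in all four cases the nitrile oxide `[O-:3][N+:7]#[C:4]Cl`, with chlorine on C4 and the oxygen O3 at the far end, past N7. The varied group therefore sits directly on a reacting atom, with the ketone carbon as its neighbour.

The same bonds change in all four. C4-C9 forms, O3-C5 forms, C4-N7 drops from a triple to a double bond and C9-C5 drops to a single bond. The atoms O3, N7, C4, C9 and C5 make up a ring of five atoms at the transition state. The bromo product, `O=C1CC[C@@H:5]2[O:3][N:7]=[C:4](Cl)[C@:9]12Br`, shows the result: a new ring fused onto the old one, with chlorine still on C4 and the varied group on the fusion carbon C9.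

Sorted by the atom that ties the group to C9, the four fall into three sets. In the bromo member, `O=C1CCC=C1Br`, that atom is bromine. In the methoxycarbonyl member, `COC(=O)C1=CCCC1=O`, and the methyl member, `CC1=CCCC1=O`, it is carbon: the ester carbon in one, a methyl carbon in the other. In the methoxy member, `COC1=CCCC1=O`, it is oxygen.

From these drawings alone the forecaster reasoned that the double bond of an enone would be poor in electrons. It reasoned that the filled orbital of the dipole would feed the empty orbital of the enone and that negative charge would gather on C9. The group on C9 should then act in two ways, through the energy of that empty orbital and through the charge next to it. The forecaster expected that the ester would give the lowest barrier because it should lower the empty orbital and take up charge at C9. Bromine was expected to come next, with a moderate hold on charge at C9 and hardly any shift of the orbital. The forecaster judged that methyl would come third as a weak donor. The forecaster expected that methoxy would have the highest barrier because it should push electrons into the double bond and oppose charge at C9.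

Now for numbers. What follows is electronic energy at ωB97M-V/def2-TZVP on geometries from B3LYP-D3(BJ)/def2-SVP in the gas phase wherever nothing else is named, with each barrier counted from the separated molecules. For the order of the four barriers, the blind forecast that the barriers would rise in the order the methoxycarbonyl member, the bromo member, the methyl member and the methoxy member holds as far as the calculation tells them apart: in rising order of the barrier in electronic energy above the separated molecules at ωB97M-V/def2-TZVP//B3LYP-D3(BJ)/def2-SVP in the gas phase: the methoxycarbonyl member, 6.0 kcal/mol; the bromo member, 8.5 kcal/mol, and the methyl member, 8.8 kcal/mol, about the same; the methoxy member, 10.9 kcal/mol. The spread comes to a range of 4.9 kcal/mol between the lowest and the highest value of the barrier in electronic energy above the separated molecules at ωB97M-V/def2-TZVP//B3LYP-D3(BJ)/def2-SVP in the gas phase in the series.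

How much energy does each ring closure give back? The bromo case comes with a reaction energy of -53.8 kcal/mol in electronic energy between the separate, relaxed molecules of the two sides at ωB97M-V/def2-TZVP//B3LYP-D3(BJ)/def2-SVP in the gas phase for the bromo member. The ester case has a reaction energy of -54.7 kcal/mol in electronic energy between the separate, relaxed molecules of the two sides at ωB97M-V/def2-TZVP//B3LYP-D3(BJ)/def2-SVP in the gas phase for the methoxycarbonyl member. The methyl case shows a reaction energy of -55.4 kcal/mol in electronic energy between the separate, relaxed molecules of the two sides at ωB97M-V/def2-TZVP//B3LYP-D3(BJ)/def2-SVP in the gas phase for the methyl member. The methoxy case ends with a reaction energy of -51.0 kcal/mol in electronic energy between the separate, relaxed molecules of the two sides at ωB97M-V/def2-TZVP//B3LYP-D3(BJ)/def2-SVP in the gas phase for the methoxy member.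

Then the geometry of the two forming bonds at the saddle point. The optimised structures have 2.26 Å for C4-C9 and 2.24 Å for O3-C5 at the transition state of the bromo member, then 2.30 Å for C4-C9 and 2.21 Å for O3-C5 at the transition state of the methoxycarbonyl member. Further on come 2.28 Å for C4-C9 and 2.31 Å for O3-C5 at the transition state of the methyl member and 2.25 Å for C4-C9 and 2.26 Å for O3-C5 at the transition state of the methoxy member.

Does the O3-C5 distance at the transition state go along with the barrier?

Among the four members, in two of the three pairs that differ in both, the lower barrier in electronic energy above the separated molecules at ωB97M-V/def2-TZVP//B3LYP-D3(BJ)/def2-SVP in the gas phase goes with the shorter O3-C5 distance at the transition state, in the other one with the longer: the two do not go one way together; in two further pairs the barrier differs though that distance does not.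

Now the bond orders. Bond orders are Wiberg bond orders in the IAO basis, at B3LYP-D3(BJ)/def2-SVP. In the calculation, the transition state is early in all four members. On average the two forming bonds stand at 26% of their change in bond order at the transition state of the bromo member, and on average the two forming bonds stand at 25% of their change in bond order at the transition state of the methoxycarbonyl member. On average the two forming bonds stand at 24% of their change in bond order at the transition state of the methyl member, and on average the two forming bonds stand at 26% of their change in bond order at the transition state of the methoxy member.

On evenness between the two new bonds, in rising order of the synchronicity at the transition state: the methoxycarbonyl member, 0.89; the bromo member, 0.96, and the methoxy member, 0.98, and the methyl member, 1.00, about the same. Looking at the bromo member alone, O3-C5 and C4-C9 are about equally far along at the transition state of the bromo member.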